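`CSc1ccc([N:6]=[N+:3]=[N-:1])cc1.CO[C:8]#[CH:4]`

Notes for later, azide plus alkyne. Start with what stands on the reacting atoms. In the azide the chain runs N6, N3, N1. N6 is the nitrogen that carries the benzene ring, and that ring has a methylthio group para to it. N3 in the middle is drawn with the formal plus charge, and N1, the terminal nitrogen, with the formal minus charge; N1 carries nothing else. In the alkyne, C8 carries a methoxy group through its oxygen, and C4 is the terminal carbon, carrying only its hydrogen. So the two alkyne carbons differ: one has an oxygen on it, the other a hydrogen. The two azide ends differ as well: one has the ring on it, the other is bare.

The whole thing as drawn: `CSc1ccc([N:6]=[N+:3]=[N-:1])cc1.CO[C:8]#[CH:4]>>CO[c:8]1[n:6](-c2ccc(SC)cc2)[n:3][n:1][cH:4]1`.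

As drawn, from left to right, this step is a 1,3-dipolar cycloaddition of an azide to an alkyne.

Comparing the two sides, two bonds form, N6-C8 and N1-C4. That puts the methoxy-bearing C8 directly beside the ring-bearing N6 in the product, and C4 keeps its hydrogen. C8-C4, a triple bond in the alkyne, ends up as a bond inside the new ring, and the chain N6, N3, N1 becomes part of that ring too. The product holds a five-membered ring of three nitrogens and two carbons, with the benzene ring, the methylthio group and the methoxy group carried along unchanged.

Conventions, for the numbers to come. What follows is electronic energy at B3LYP-D3(BJ)/def2-SVP in the gas phase wherever nothing else is named, with each barrier counted from the complex of the two partners. By bond order is meant the Wiberg bond order in the IAO basis.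

Now the path itself, from the reactant end toward the product end. Where does the transition state lie? The transition state lies at 29% of the stretch of the path in which the bonds change.

How high is it? The calculation gives a barrier of 19.4 kcal/mol in electronic energy above the complex of the two partners at B3LYP-D3(BJ)/def2-SVP in the gas phase. Beside it stands a barrier of 23.6 kcal/mol in electronic energy above the complex of the two partners at ωB97M-V/def2-TZVP//B3LYP-D3(BJ)/def2-SVP in the gas phase.

How far have the two forming bonds come at that transition state? The two forming bonds have made 21% of their change in bond order at the transition state, on average: by that measure (under 40% early, over 60% late) it is early; where it lies on the way, in per cent of the stretch, is another measure. Along the path the bonds change in one stage.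

Now the two forming bonds by label, N6-C8 and N1-C4. At 51% of the stretch of the path in which the bonds change the electronic energy at B3LYP-D3(BJ)/def2-SVP in the gas phase is 10.7 kcal/mol above the complex of the two partners, with N6-C8 at 1.97 Å (bond order 0.53), N1-C4 at 1.93 Å (0.64).

Then N6-C8 and N1-C4 once more. At 98% of that stretch the energy is -54.3 kcal/mol, with N6-C8 at 1.48 Å (bond order 1.11), N1-C4 at 1.40 Å (1.26).

At 98% of that stretch the path is not yet at its end: the energy there lies 16.2 kcal/mol above the minimum at the product end of the path. The step comes out with a -70.5 kcal/mol reaction energy in electronic energy between the minima at the two ends of the path at B3LYP-D3(BJ)/def2-SVP in the gas phase.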